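In the reaction `CC(C)C[C:2]#[N+:8][N-:9][C:6](C)=[CH2:4]>>CC(C)C[C:2]1=[N:8][N:9]=[C:6](C)[CH2:4]1`, an isobutyl group sits on C2, the carbon at one end of the reacting chain, and a methyl group sits on C6, the carbon next to the other end. That other end, C4, is a methylene carbon and carries no further group. The reactant is an open chain of five atoms in the order C2, N8, N9, C6, C4, with a formal positive charge on N8, a formal negative charge on N9 and no net charge. C2 is triply bonded to N8, and C6 is doubly bonded to C4, while N9 is singly bonded to both of its neighbours. The two ends of this chain join as the new bond C2-C4 forms. In the same step C2-N8 drops to a double bond, N9-C6 rises to a double bond and C6-C4 drops to a single bond, and the formal charges on N8 and N9 are gone. The product is a neutral five-membered ring whose two nitrogen atoms are neighbours. C4 is now the ring methylene between C2 and C6.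

A card (the numbers of one class's reactions, counted together) of this reaction's class rests on 32 reactions that we have computed ourselves; each is, as drawn, a 1,5-electrocyclisation of an N-vinyl nitrile imine; without exception they start from a nitrile imine with a prop-1-en-2-yl group on the end nitrogen and a carbon group on the nitrile carbon or an N-vinyl nitrile imine with a group on the nitrile carbon and none on the vinyl group. A barrier counts from the minimum at the reactant end of the path; all energies are electronic, at ωB97M-V/def2-TZVP//B3LYP-D3(BJ)/def2-SVP in the gas phase. 13.7 kcal/mol is the card's median barrier, and 13.0 kcal/mol to 14.7 kcal/mol holds eight of ten of its barriers. With each member left out in turn, the median of the others misses its barrier by 0.6 kcal/mol on the mean and comes within two kcal/mol for 97% of them. Without this reaction in the count the card's median, its estimate, is 13.7 kcal/mol. This reaction's barrier from the calculation itself is 14.8 kcal/mol. Among the card's barriers this one lies at the upper edge of the span that holds eight of ten, within 0.1 kcal/mol of that end. By 1.1 kcal/mol the estimate is too low: a miss larger than the card's mean error, 0.6 kcal/mol. At the saddle point, C2-C4: between 2.40 Å and 2.42 Å in eight of ten of the card's reactions, 2.41 Å by the card's estimate, 2.40 Å in the calculation.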